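Groups on the reacting atoms, read off `C[Si](C)(C)[C:6]1=[C:8](C)[CH2:9][C:3](=[O:7])[CH2:2]1>>C[Si](C)(C)[C:6]([C:8](C)=[CH2:9])=[CH2:2].[C-:3]#[O+:7]`: a trimethylsilyl group sits on C6, a methyl group sits on C8, and these two carbons share the ring double bond. C3 is the ketone carbon, double-bonded to O7. It has no bond to either alkene carbon: a methylene stands between on each side, C2 attached to C6 and C9 attached to C8. The ring is five-membered as drawn. Neither the silicon nor the methyl carbon carries a label, and no bond to either of them changes.

Now the right side of the arrow: two molecules, an open-chain diene and carbon monoxide. So C3 and O7 leave as one unit, and the other four ring carbons stay joined in a chain running C2, C6, C8, C9. C2-C3 breaks and C9-C3 breaks. No atom pair gets a bond that it lacked on the left, so the rest of the change is bond order. C2 and C9 end up as the two methylene ends of the diene: C2-C6 rises to a double bond and C8-C9 rises to a double bond. C6-C8 drops to a single bond, which turns the old ring double bond into the central link of the diene. The silyl group and the methyl group end up on the two inner carbons of that diene, C6 and C8. C3-O7 rises to a triple bond, drawn with a formal negative charge on C3 and a formal positive charge on O7. No hydrogen moves: C2 and C9 keep two hydrogens each. Tally for the step: two bonds break, none forms, four change order, one molecule goes in and two come out.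

How high is the path from the ring ketone to this pair of molecules? Energies are electronic, at B3LYP-D3(BJ)/def2-SVP; the barrier is counted from the minimum at the reactant end of the path; each number in a solvent rests on single points at the gas-phase geometries and is set against the gas phase; 0.5 kcal/mol or less counts as about the same. For this loss of carbon monoxide the calculation gives a barrier of 55.6 kcal/mol in the gas phase. C3 and O7 stay bonded to each other on both sides of the arrow. In acetonitrile the conductor-like model raises the barrier by 2.5 kcal/mol and SMD raises it by 4.3 kcal/mol. In toluene the conductor-like model raises the barrier by 1.4 kcal/mol and SMD raises it by 3.4 kcal/mol. Of the two solvents in the conductor-like model, acetonitrile gives the higher barrier, by 1.1 kcal/mol. By charge is meant the IAO charge. The labelled atoms are C2, C3, C6, C8 and C9, all the carbons of the ring as drawn, and the carbonyl oxygen O7; at them C2-C3 and C9-C3 break, C2-C6 and C8-C9 rise to double bonds, C3-O7 rises to a triple bond and C6-C8 drops to a single bond. The labelled atoms bear 0.41 e less charge, whatever its sign, at the transition state than at the reactant end of the path. Take 100 steps computed alike whose labelled atoms bear over 0.10 e less charge, signs aside, at the transition state: acetonitrile in the conductor-like model lowers the barrier in 31 of them, leaves it about the same in 37 and raises it in 32; this step is among the 32 with the higher barrier; in SMD acetonitrile raises this step's barrier.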